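Each partner in `CC(=O)[CH:4]=[N+:8]=[N-:1].CC(=O)[C:9]#[CH:7]>>CC(=O)[C@@H:4]1[N:8]=[N:1][C:9](C(C)=O)=[CH:7]1` carries an acetyl group directly on a reacting carbon. The step drawn here, read from left to right, is a 1,3-dipolar cycloaddition of a diazo compound to an alkyne. In the diazo compound, C4 bears the acetyl group and one hydrogen, and it is joined by a double bond to N8. N8 is the middle atom of the chain C4, N8, N1 and carries a formal positive charge. The end atom N1 carries a formal negative charge and bears no substituent. In the alkyne, C9 and C7 are joined by a triple bond. C9 bears the second acetyl group, and C7, the end of the alkyne, bears one hydrogen. Two bonds form between the molecules: C4-C7 joins the diazo carbon to the hydrogen-bearing alkyne carbon, and N1-C9 joins the end nitrogen to the acetyl-bearing alkyne carbon. C4-N8 drops to a single bond. C7-C9, a triple bond in the alkyne, is a double bond in the product. At the saddle point the reacting atoms form a ring of five atoms. The product contains a five-membered ring, closed by the new bonds C4-C7 and N1-C9 and running C4, N8, N1, C9, C7. N8 and N1 are joined by a double bond and bear no formal charge. C4 now has four single bonds, to N8, C7, its acetyl group and its hydrogen, and it is drawn as a stereocentre of one configuration. On geometries from B3LYP-D3(BJ)/def2-SVP throughout: electronic energies in the gas phase, with barriers from the separated molecules. Between B3LYP-D3(BJ)/def2-SVP and ωB97M-V/def2-TZVP this step's barrier moves by +3.6 kcal/mol: from 9.6 kcal/mol to 13.2 kcal/mol. Its class, 226 steps computed alike, has a median of +3.7 kcal/mol for that change, with eight of ten from +2.8 kcal/mol to +6.4 kcal/mol: this step lies inside that span. A next step of this class computed alike: its barrier at B3LYP-D3(BJ)/def2-SVP plus the class's median, give or take 2.7 kcal/mol, is what to expect at ωB97M-V/def2-TZVP: it held in eight of ten or more of these steps. Held against this step: the sum, 13.3 kcal/mol, lies 0.1 kcal/mol from the barrier at ωB97M-V/def2-TZVP, 13.2 kcal/mol: inside the allowance.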